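At what point of its path does the saddle point of this step lie, how does that go with the reaction energy, and does this step stand with its class?

The groups at the reacting atoms can be read off the reaction as drawn: `C[C:6]1(C)[C:7](=O)[O:9][C@@H:4]1C(F)(F)F>>C[C:6](C)=[C:7]=O.FC(F)(F)[CH:4]=[O:9]`. C6 bears two methyl groups and is bonded to C7 and C4, and it carries no hydrogen. C4 bears a trifluoromethyl group and one hydrogen, and it is bonded to C6 and O9. C7 is the carbonyl carbon of the ester group: it bears a doubly bonded oxygen that has no label, and it is bonded to C6 and O9. O9 is the ring oxygen, bonded to C7 and C4, and it bears no group of its own. The reactant has a ring of four atoms, in the order C6, C7, O9, C4. C4 is a stereocentre in the reactant as drawn.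

As drawn, from left to right, this step is a [2+2] cycloreversion of a beta-lactone to a ketene and a carbonyl compound.

Two ring bonds break. One is C6-C4, between the carbon with the two methyl groups and the carbon with the trifluoromethyl group. The other is O9-C7, the single bond between the ring oxygen and the carbonyl carbon. These two bonds are opposite sides of the ring. C6-C7 rises to a double bond. C7 keeps its unlabelled oxygen and becomes the central carbon of the ketene, and C6 becomes its end carbon, still with both methyl groups. C4-O9 rises to a double bond. C4 keeps its hydrogen and its trifluoromethyl group and becomes the carbon of an aldehyde, with three neighbours, and the stereocentre is gone. One molecule thus gives two: C6 and C7 leave in the ketene, C4 and O9 in the aldehyde. No hydrogen changes place in this step.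

At B3LYP-D3(BJ)/def2-SVP in the gas phase: electronic energies, counted from the minimum at the reactant end of the path; a bond's progress is the share made of its change in Wiberg bond order between the path's two ends. The step has a barrier of 58.7 kcal/mol and a reaction energy of +33.5 kcal/mol. At the saddle point C6-C4 measures 1.95 Å (bond order 0.48) and O9-C7 measures 2.22 Å (bond order 0.20).

At the saddle point the two breaking bonds have come 66% of their way on the mean; its class, 143 steps computed alike, has a median of 62%, with eight of ten from 55% to 68%: this step lies inside that span. These steps split at their median reaction energy, +25.4 kcal/mol: the less uphill half has its saddle points at a median of 57%, the other half at 65%: in this class the bonds have come less far at the saddle points of the less uphill steps; this step is of the more uphill half. Over 87 classes computed alike the classes' saddle points lie at a median of 27% in the most downhill third of the classes, by their median reaction energies (-107.9 kcal/mol to -31.5 kcal/mol), of 39% in the middle third and of 51% in the third at the uphill end (-9.5 kcal/mol to +39.7 kcal/mol); this step's class, at +25.4 kcal/mol, stands in the last third; for related steps textbooks know this direction, the more downhill the earlier the saddle point, as the Hammond postulate. Within 7 points of the median of this step's class: there lie eight of ten or more of its steps, and so much a next step of the class has to allow for; less far the less uphill that next step is.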